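How high is the barrier when this molecule swings its fused bicyclic group around the bond to its imidazole? I went to the drawing first.

`OCCCc1[nH:8][c:6](-[c:2]2[c:5]3[cH:3]c[nH]c3nc[cH:9]2)[c:7](-[c:1]2ccc(F)c[cH:11]2)[n:10]1`

At the centre sits an imidazole ring, with ring nitrogens N8 and N10. The carbon between them carries a hydroxypropyl chain, which ends in an alcohol. C7 carries a fluorophenyl group through the C7-C1 bond. C6 carries a pyrrolopyridine through the C6-C2 bond, and C2 lies in the six-membered ring of that fused pair.

OrbMol v2 (a neural network potential) provided both geometries and energies. The moving part is the C6-C2 bond, with the imidazole on its near end and the pyrrolopyridine on its far end. The motion is a biaryl-type turn through the plane. Now count what has to get past what. Next to the axis, C7 bears an aryl ring, N8 bears a hydrogen, C5 belongs to a fused ring and C9 bears a hydrogen. Going through the plane brings C7 past C9 and N8 past C5.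

The drawing leaves several things open. How far apart do the ring planes stand at rest, and how far do they come together on the way through? Which atoms get nearest each other on the C7 side, with the fluorophenyl ring in the way, and which on the N8 side, with H8 facing H3? Does the C6-C2 bond itself change in length? Does the fluorophenyl group sit still while its neighbour swings? And does the end come out level with the start, given that both are drawn alike?

Take the shape first, point by point. The angle between the two ring planes goes from about 40° before the turn to 4° at the transition state and to about 40° after the turn. The torsion angle C7-C6-C2-C5 measures 174° at the saddle. Now the contacts. Where C7 passes C9, the nearest approach is C11···H9 at 2.49 Å. Where N8 passes C5, H8···H3 closes to 1.84 Å at the saddle. C6-C2 is 1.46 Å at all three points. The group joined through C7-C1 turns as well.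

On to the figures behind these shapes. The potential was fitted to ωB97M-V in def2-TZVPD. Now the energies, read along the same path. Gas-phase electronic energy is meant, measured from the starting minimum, unless noted. Getting from the start over the top takes a climb of 4.4 kcal/mol in electronic energy to the saddle point, and the same step carries a free energy barrier of 4.8 kcal/mol at 298 K (low modes after Grimme). The barrier is that of one starting conformer. Last, set the end against the start. The end minus the start comes to 0.0 kcal/mol in electronic energy, and the two count as level. In free energy at 298 K the end lies at -0.1 kcal/mol against the start. A second flat form, C7 beside C5, was left out.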